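`C[C:5]1=[C:8]([N+](=O)[O-])[CH2:2][S:7](=O)(=O)[CH2:1]1>>C[C:5]([C:8]([N+](=O)[O-])=[CH2:2])=[CH2:1].O=[S:7]=O`

`C[C:5]1=[C:8](F)[CH2:2][S:7](=O)(=O)[CH2:1]1>>C[C:5]([C:8](F)=[CH2:2])=[CH2:1].O=[S:7]=O`

As drawn, from left to right, either reaction is a cheletropic loss of sulfur dioxide from a 3-sulfolene to a diene.

The two structures differ at a single position: C8 carries a nitro group in the nitro member and a fluorine atom in the fluoro member. Each reactant contains a five-membered ring of four carbon atoms and one sulfur atom, running S7, C2, C8, C5, C1 and back to S7. S7 bears two oxygen atoms, each drawn with a double bond, and is bonded to the two methylene carbons, C1 and C2. C5 carries a methyl group, and a double bond joins C5 to C8. In both members, C2-S7 and C1-S7 break. C2-C8 and C5-C1 each rise to a double bond, and C8-C5 drops to a single bond. The varied group sits next to a reacting carbon: its own bond to C8 is neither made nor broken, and C8 is directly bonded to C2, which loses its bond to S7. The products are sulfur dioxide, made up of S7 and its two oxygen atoms, and an open-chain diene with the carbon chain C1, C5, C8, C2, in which C1 and C2 are the methylene ends. The methyl group stays on C5, and the varied group stays on C8.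

The zero of both barriers is the reactant at its lowest located minimum; the energies in both media rest on the geometries optimised in the gas phase; a gap is called only where it is larger than 1.0 kcal/mol; all barriers here are electronic energies from one level, B3LYP-D3(BJ)/def2-SVP. For the nitro member the barrier in the gas phase is 21.0 kcal/mol, for the fluoro member it is 20.0 kcal/mol; at 1.0 kcal/mol apart the two are too close to call. In a conductor-like polarizable continuum model of toluene the barrier is 22.3 kcal/mol for the nitro member and 20.6 kcal/mol for the fluoro member, a gap of 1.7 kcal/mol with the fluoro member as the lower. The change from the gas phase to the conductor-like model of toluene moves the nitro member's barrier by +1.3 kcal/mol and the fluoro member's by +0.6 kcal/mol; the gap between the two, counted as the fluoro member's barrier less the nitro member's, changes from -1.0 kcal/mol to -1.7 kcal/mol, by 0.7 kcal/mol. For the 397 pairs counted in this class, which 293 reactions make up, a barrier's move has a median size of 0.6 kcal/mol, a gap's move one of 0.4 kcal/mol, and eight of ten gaps move by no more than 0.8 kcal/mol; where the gap is called in the gas phase, in 225 pairs, the order holds in the conductor-like model of toluene in 197, turns in none and is too close to call in 28; this pair is among those counted. Where a further pair of the class comes in, the gap in the gas phase carries over to the conductor-like model of toluene as it is, within 0.8 kcal/mol in eight cases of ten; against a gap's 0.4 kcal/mol, a barrier's own median move is 0.6 kcal/mol: more, but not twice as much; how true the continuum model is lies outside these numbers. For this pair the gap's move is 0.7 kcal/mol: within the 0.8 kcal/mol of eight in ten; in the gas phase the two are too close to call; in the conductor-like model of toluene the fluoro member has the lower barrier.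

How often such an estimate holds was counted on some computed cases of the class; for further cases it may hold less often.

B3LYP-D3(BJ)/def2-SVP puts the gas-phase barriers too low: on the same geometries ωB97M-V/def2-TZVP gives 35.0 kcal/mol for the nitro member and 33.9 kcal/mol for the fluoro member.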